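`COC[C@H:8](C)[C:2](=O)[N:1]=[N+:5]=[N-:6]>>COC[C@H:8](C)[N:1]=[C:2]=O.[N:5]#[N:6]`

`CC(C)(C)O[C@@H:8](C)[C:2](=O)[N:1]=[N+:5]=[N-:6]>>CC(C)(C)O[C@@H:8](C)[N:1]=[C:2]=O.[N:5]#[N:6]`

Each of the two reactions drawn here, read from left to right, is a Curtius rearrangement.

The single change between the two structures lies on C8: the methoxymethyl member carries a methoxymethyl group there, joined through its methylene carbon, and the tert-butoxy member carries a tert-butoxy group, joined through its ether oxygen. Each reactant is an acyl azide. In both, C8 also bears a methyl group and a hydrogen atom and is bonded to the carbonyl carbon C2. C2 holds a doubly bonded oxygen and is bonded to N1, the inner atom of the azide chain N1, N5, N6, in which N5 carries the formal positive charge and N6 the formal negative charge. In each reaction C8-N1 forms, while C8-C2 and N1-N5 break. C2-N1 rises to a double bond, and N5-N6 to a triple bond. The varied group stands directly on C8, the atom that exchanges its bond to C2 for a bond to N1. Each reaction gives two products: an isocyanate, in which C8 keeps its three substituents and is bonded to the chain N1, C2, oxygen, and dinitrogen, made up of N5 and N6.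

Both levels are asked on one set of geometries, optimised at B3LYP-D3(BJ)/def2-SVP; either member's barrier starts from the reactant at its lowest located minimum; all barriers here are electronic energies in the gas phase; a gap is called only where it is larger than 1.0 kcal/mol.

For the methoxymethyl member the barrier at B3LYP-D3(BJ)/def2-SVP is 35.7 kcal/mol, for the tert-butoxy member it is 33.6 kcal/mol: the two lie 2.1 kcal/mol apart, and the tert-butoxy member has the lower barrier.

The barriers at B3LYP-D3(BJ)/def2-TZVP are 30.1 kcal/mol for the methoxymethyl member and 28.5 kcal/mol for the tert-butoxy member: the tert-butoxy member has the lower one, by 1.6 kcal/mol.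

Set against B3LYP-D3(BJ)/def2-SVP, B3LYP-D3(BJ)/def2-TZVP moves the methoxymethyl member's barrier by -5.6 kcal/mol and the tert-butoxy member's by -5.1 kcal/mol; taken as the tert-butoxy member's barrier less the methoxymethyl member's, the gap is -2.1 kcal/mol at B3LYP-D3(BJ)/def2-SVP and -1.6 kcal/mol at B3LYP-D3(BJ)/def2-TZVP, a move of 0.5 kcal/mol.

For the 297 pairs counted in this class, which 203 reactions make up, the median size of a barrier's move is 5.7 kcal/mol, that of a gap's move 0.2 kcal/mol; 0.6 kcal/mol or less holds for eight of ten gaps; among the 146 pairs with a called gap at B3LYP-D3(BJ)/def2-SVP the order is the same at B3LYP-D3(BJ)/def2-TZVP for 129, the other way round for none and too close to call for 17; this pair is one of those counted.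

With a further pair of the class in view, the gap at B3LYP-D3(BJ)/def2-TZVP is usually found within 0.6 kcal/mol of the gap at B3LYP-D3(BJ)/def2-SVP; the barriers themselves move at least twice as far: 5.7 kcal/mol in the median against 0.2 kcal/mol; how true either level is lies outside these numbers.

The gap of this pair moves by 0.5 kcal/mol, which lies within the 0.6 kcal/mol of eight in ten; the tert-butoxy member has the lower barrier at B3LYP-D3(BJ)/def2-SVP and at B3LYP-D3(BJ)/def2-TZVP alike: the order holds.

How often such an estimate holds was counted on some computed cases of the class; for further cases it may hold less often.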